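The bonds to make and break are labelled in `C=CC[N+:2](=[CH2:4])[O-:1].CC[C:6]#[CH:3]>>C=CC[N:2]1[CH2:4][C:6](CC)=[CH:3][O:1]1`. As drawn, from left to right, this step is a 1,3-dipolar cycloaddition of a nitrone to an alkyne. C4-C6 and O1-C3 are the two bonds that form. No drawn bond breaks outright: C4-N2 drops to a single bond and C6-C3 drops to a double bond. The nitrone has N2 at its centre, with the formal positive charge, an allyl group, a double bond to the methylene carbon C4 and a single bond to O1, which carries the formal negative charge. In the alkyne, C3 is the terminal carbon and carries a hydrogen, and C6 bears the ethyl group. The new C4-C6 bond ties the methylene carbon to the ethyl-bearing alkyne carbon, and the new O1-C3 bond ties the oxygen to the alkyne carbon with the hydrogen. The product is a neutral five-membered ring running N2, C4, C6, C3, O1 and back to N2. In it C6 has three carbon neighbours, C4, C3 and the methylene carbon of the ethyl group, while C3 has C6, O1 and its hydrogen. All barriers rest on electronic energies from B3LYP-D3(BJ)/def2-SVP; a solvent model enters by single points alone, on the geometries optimised in the gas phase; as its zero a barrier has the separated molecules. From the gas phase to a conductor-like polarizable continuum model of toluene this step's barrier goes from 9.4 kcal/mol to 11.2 kcal/mol; that makes a shift of +1.8 kcal/mol. Across the 474 steps counted in this class, this change of medium moves the barrier by +2.1 kcal/mol in the median; +1.3 kcal/mol to +2.7 kcal/mol covers eight of ten steps; this step, itself counted, lies within that span. If a further step of this class is in question, the barrier in the conductor-like model of toluene is estimated as the one in the gas phase plus 2.1 kcal/mol; the margin that goes with the estimate is 0.8 kcal/mol, the span's greatest distance from the median; the margin is as wide as the shift scatters in the class and says nothing of a model's accuracy. Taking this step as the case, 9.4 kcal/mol plus 2.1 kcal/mol is 11.5 kcal/mol, and the calculation in the conductor-like model of toluene has 11.2 kcal/mol, a distance of 0.3 kcal/mol, inside the margin; without the 2.1 kcal/mol of the rule the gap is 1.8 kcal/mol.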